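I start with the drawing. `CC(C)O[C:2](=[O:10])[CH:5]=[C:7]=[O:6].CCO[C:1]#[CH:9]>>CCO[c:1]1[o:10][c:2](OC(C)C)[cH:5][c:7](=[O:6])[cH:9]1` In the first partner, C2 carries the isopropoxy group and the carbonyl oxygen O10. C5 bears one hydrogen and stands between C2 and the ketene carbon C7, and C7 holds O6. In the second partner, C1 carries the ethoxy group, C9 carries one hydrogen, and C1-C9 is the triple bond.

Which atom meets which? I read it from the labels. O10 goes to C1, the carbon with the ethoxy group. C7 goes to C9, the carbon with the hydrogen. So O10-C1 forms and C7-C9 forms. That makes two new bonds, and the product has a six-membered ring with one ring oxygen. In the same step, O10-C2 drops to a single bond, C5-C7 drops to a single bond, C1-C9 drops to a double bond, and C2-C5 rises to a double bond. The isopropoxy group stays on C2 and the ethoxy group stays on C1.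

The step drawn here, read from left to right, is a [4+2] cycloaddition of an alpha-oxoketene with an alkyne to a 4H-pyran-4-one.

Now the open questions. How high is the barrier for this step? How much energy separates the two sides? How far do those numbers differ from one level to another?

I fix the geometries next. The saddle point and the minima on both sides were optimised at B3LYP-D3(BJ)/def2-SVP, and each other level is a single point on those geometries. Unless something else is named, an energy here is an electronic energy at B3LYP-D3(BJ)/def2-SVP in the gas phase, and a barrier is counted from the separated molecules.

I begin at the geometry's own level. Here the calculation finds a barrier in electronic energy above the separated molecules at B3LYP-D3(BJ)/def2-SVP in the gas phase that comes to 3.2 kcal/mol. For the two sides, I have a reaction energy of -58.9 kcal/mol in electronic energy between the separate, relaxed molecules of the two sides at B3LYP-D3(BJ)/def2-SVP in the gas phase.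

I take PBE0-D3(BJ)/def2-TZVP next. Its single points give a barrier in electronic energy above the separated molecules at PBE0-D3(BJ)/def2-TZVP//B3LYP-D3(BJ)/def2-SVP in the gas phase that comes to 5.7 kcal/mol. Set against B3LYP-D3(BJ)/def2-SVP, PBE0-D3(BJ)/def2-TZVP//B3LYP-D3(BJ)/def2-SVP raises the barrier, counted from the separated molecules, by 2.5 kcal/mol, both in electronic energy in the gas phase. The two sides are then separated by a reaction energy of -61.1 kcal/mol in electronic energy between the separate, relaxed molecules of the two sides at PBE0-D3(BJ)/def2-TZVP//B3LYP-D3(BJ)/def2-SVP in the gas phase.

One level remains, ωB97X-D/def2-TZVP. On the same geometries, I get a barrier in electronic energy above the separated molecules at ωB97X-D/def2-TZVP//B3LYP-D3(BJ)/def2-SVP in the gas phase that comes to 10.6 kcal/mol. Set against B3LYP-D3(BJ)/def2-SVP, ωB97X-D/def2-TZVP//B3LYP-D3(BJ)/def2-SVP raises the barrier, counted from the separated molecules, by 7.4 kcal/mol, both in electronic energy in the gas phase. For the two sides, the computed result is a reaction energy of -54.6 kcal/mol in electronic energy between the separate, relaxed molecules of the two sides at ωB97X-D/def2-TZVP//B3LYP-D3(BJ)/def2-SVP in the gas phase.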